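Look at what sits on the reacting atoms of the two molecules on the left. In `C=CC[N+:7](=[CH2:9])[O-:8]`, N7 bears the positive charge and holds three groups: an allyl group, a double bond to the methylene carbon C9, and O8, which bears the negative charge. In `C[Se][CH:1]=[CH2:2]`, the alkene carbon C1 carries a methylseleno group and one hydrogen, and its partner C2 is a bare methylene end. The product is `C=CC[N:7]1[CH2:9][CH2:2][C@H:1]([Se]C)[O:8]1`, and the whole step as drawn is `C=CC[N+:7](=[CH2:9])[O-:8].C[Se][CH:1]=[CH2:2]>>C=CC[N:7]1[CH2:9][CH2:2][C@H:1]([Se]C)[O:8]1`. As drawn, from left to right, this step is a 1,3-dipolar cycloaddition of a nitrone to an alkene.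

What is new on the product side? Two bonds form: C9-C2 and O8-C1. Which end of the alkene goes to which end of the nitrone? The methylene end C2 is bonded to the methylene carbon C9, and C1, with its selenium, is bonded to the oxygen O8. The ring as drawn has five atoms: N7, C9, C2, C1 and O8. What is gone? No bond breaks outright. C9-N7 drops to a single bond, and C2-C1 drops to a single bond. N7 and O8 carry no formal charge in the product, and N7 keeps its allyl group as a ring nitrogen. C1 is now a stereocentre, drawn with one defined configuration, and it carries O8, C2, selenium and hydrogen.

A reaction energy is the difference between the separate, relaxed molecules of the two sides; both levels are run on one set of geometries, from B3LYP-D3(BJ)/def2-SVP; all energies are electronic energies in the gas phase. From B3LYP/def2-SVP to B3LYP-D3(BJ)/def2-SVP this step's reaction energy goes from -26.6 kcal/mol to -33.3 kcal/mol: a shift of -6.7 kcal/mol. In this class, with 482 steps counted, the median shift is -7.4 kcal/mol and eight of ten fall between -9.0 kcal/mol and -6.1 kcal/mol; this step, one of those counted, lies inside that span. For a further step in this class, its reaction energy at B3LYP/def2-SVP less 7.4 kcal/mol stands for the one at B3LYP-D3(BJ)/def2-SVP; the margin is 1.6 kcal/mol, that span's farthest reach from its median; the margin is on the shift between the two levels alone, not on how accurate either level is. On this step: -26.6 kcal/mol less 7.4 kcal/mol gives -34.0 kcal/mol; the value computed at B3LYP-D3(BJ)/def2-SVP is -33.3 kcal/mol, 0.7 kcal/mol away, inside the margin.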